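`O=[C:7]1[O:5][CH2:6][CH:8]=[CH:9][C@H:2]1C(F)F>>O=[C:7]=[O:5].FC(F)/[CH:2]=[CH:9]\[CH:8]=[CH2:6]`

`O=[C:7]1[O:5][CH2:6][CH:8]=[CH:9][C@H:2]1c1ccncc1>>O=[C:7]=[O:5].c1cc(/[CH:2]=[CH:9]\[CH:8]=[CH2:6])ccn1`

The pair shown is made of two reactions of a single class: from left to right as drawn, a retro-hetero-Diels-Alder loss of carbon dioxide from a 3,6-dihydro-2-pyranone to a diene each time.

The difluoromethyl member and the 4-pyridyl member have the same skeleton on the left-hand side: one molecule, a six-membered ring that holds a ring oxygen, a carbonyl group and one carbon-carbon double bond. Read round the ring, the atoms are C7, the carbonyl carbon; O5; C6, a methylene carbon; C8 and C9, joined by the double bond; and C2, which closes back onto C7 and bears one hydrogen and the group that differs. The right-hand side of each reaction has two molecules: carbon dioxide, made of C7, O5 and the carbonyl oxygen, and an open diene with the chain C2, C9, C8, C6. Two bonds break in both: C2-C7 and C6-O5. C2-C9 rises to a double bond, C8-C6 rises to a double bond and O5-C7 rises to a double bond, while C9-C8 drops to a single bond. The changed group is the one on C2: difluoromethyl in the difluoromethyl member, a 4-pyridyl ring in the 4-pyridyl member, bound through the ring carbon opposite its nitrogen. On the left it sits on C2, an atom that loses a bond; on the right it sits on that same C2, at one end of the diene.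

Which member has the lower, that is the more negative, reaction energy is said only for differences above 1.0 kcal/mol; both reaction energies are defined alike: the difference between the separate, relaxed molecules of the two sides, with the left-hand side subtracted; the four numbers rest on the structures optimised at B3LYP-D3(BJ)/def2-SVP, on which the harmonic frequencies are computed at the same level; neither the level nor the medium changes: each number is a reaction energy at B3LYP-D3(BJ)/def2-SVP in the gas phase; the zero-point-corrected energy of a molecule is its electronic energy together with what its harmonic vibrations hold at absolute zero.

Taken in electronic energy, the reaction energy is 3.4 kcal/mol in the difluoromethyl member's case and -2.2 kcal/mol in the 4-pyridyl member's; the two differ by 5.6 kcal/mol, with the 4-pyridyl member the lower.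

In the zero-point-corrected energy, -0.3 kcal/mol is computed as the reaction energy of the difluoromethyl member, -5.7 kcal/mol as that of the 4-pyridyl member: a difference of 5.4 kcal/mol, and the 4-pyridyl member lies lower.

The difference, the 4-pyridyl member's reaction energy less the difluoromethyl member's, is what a formal exchange would cost or give: the 4-pyridyl member's reaction forwards together with the difluoromethyl member's backwards.

The difluoromethyl member's reaction energy shifts by -3.7 kcal/mol between electronic energy and the zero-point-corrected energy; the 4-pyridyl member's shifts by -3.5 kcal/mol; the difference reads -5.6 kcal/mol in electronic energy and -5.4 kcal/mol in the zero-point-corrected energy and so changes by 0.2 kcal/mol.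

For 300 pairs from 247 reactions of the class, the median shift of a reaction energy is 3.7 kcal/mol in size, the median change of a difference 0.1 kcal/mol; eight in ten differences change by 0.3 kcal/mol or less; a lower member is named in electronic energy in 215 pairs; in the zero-point-corrected energy that member stays lower in 206, gives way in none, and the call is too close in 9; that count includes this pair.

Given a further pair from this class, carry the difference in electronic energy over unchanged; eight times out of ten the difference in the zero-point-corrected energy lies within 0.3 kcal/mol of that; in 206 of the 215 ranked pairs the lower member stays the same; the 0.1 kcal/mol of a difference compares with 3.7 kcal/mol for a reaction energy on its own: at least double; whether the harmonic treatment is right in itself, these counts do not say.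

The rule, applied to this pair, misses by 0.2 kcal/mol, within the 0.3 kcal/mol allowed; the ranking is the same both times: the 4-pyridyl member lies lower in electronic energy and in the zero-point-corrected energy.

How often such an estimate holds was counted on some computed cases of the class; for further cases it may hold less often.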